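How far does the barrier of this step depend on the calculation behind it, and what should I allow for on the next step of its kind?

Begin with the groups on the reacting atoms, which the drawing gives you: `C=CC[N+:9](=[CH2:8])[O-:4].C/[CH:1]=[CH:5]/[N+](=O)[O-]>>C=CC[N:9]1[CH2:8][C@@H:5]([N+](=O)[O-])[C@H:1](C)[O:4]1`. The step drawn here, read from left to right, is a 1,3-dipolar cycloaddition of a nitrone to an alkene.

Take the nitrone. N9 carries three groups: the methylene carbon C8, joined to it by a double bond, the oxygen O4, and an allyl group. N9 bears the positive formal charge and O4 the negative one. C8 has two hydrogens and no substituent. The reacting ends of this molecule are C8 and O4, both attached to N9.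

Now the alkene. Its double bond runs between C1 and C5. C1 bears a methyl group and one hydrogen, while C5 bears a nitro group and one hydrogen. The methyl and nitro groups stand trans across that double bond as drawn.

Next, the bonds. C8-C5 forms, joining the methylene carbon to the carbon with the nitro group. O4-C1 forms, joining the oxygen to the carbon with the methyl group. C8-N9 drops to a single bond, and C5-C1 drops to a single bond. The transition state is exo, and at this saddle point the reacting atoms C8, C5, C1, O4 and N9 form a ring of five atoms.

The product has a new five-membered ring with nitrogen and oxygen adjacent. Its N9 and O4 carry no formal charge, and C5 and C1 are stereocentres, each with its configuration as drawn.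

Barriers from the complex of the two partners, in electronic energy, in the gas phase, on geometries optimised at B3LYP-D3(BJ)/def2-SVP. From the separated molecules this step's barrier at B3LYP-D3(BJ)/def2-SVP reads 1.5 kcal/mol; they first bind to a complex 9.2 kcal/mol below them, and from that complex the barriers here are counted. The depth of the complex is no sharp number here: in a double-zeta basis close partners borrow each other's basis functions, and that lowers both the complex and the transition state by a few kcal/mol against the separated molecules. +2.7 kcal/mol: by so much this step's barrier moves from B3LYP-D3(BJ)/def2-SVP, 10.7 kcal/mol, to B3LYP-D3(BJ)/def2-TZVP, 13.4 kcal/mol. That move has a median of +2.5 kcal/mol in its class (386 steps computed alike) and runs from +1.7 kcal/mol to +3.1 kcal/mol in eight of ten: this step lies inside that span. For a next step of this class computed alike: add the class's median to the barrier at B3LYP-D3(BJ)/def2-SVP and allow for 0.8 kcal/mol: in eight of ten or more of these steps the sum lay that near the barrier at B3LYP-D3(BJ)/def2-TZVP. On this step itself 10.7 kcal/mol with the median added gives 13.2 kcal/mol, 0.2 kcal/mol from the 13.4 kcal/mol at B3LYP-D3(BJ)/def2-TZVP: within that allowance; without the median added the miss is 2.7 kcal/mol; this step is itself among the 386 steps counted.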